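Notes for later. Start at the reactant end of the path, with every bond still as drawn: `C[C@H](c1ccoc1)[CH:3]=[O+:1][BH-:7](C)C>>C[C@H](c1ccoc1)[CH2:3][O:1][B:7](C)C`. As drawn, from left to right, this step is a hydride shift from boron to carbon in the Lewis adduct of a borane and a carbonyl compound.

The left side is one species: an aldehyde bound through its oxygen to dimethylborane. Go through it atom by atom. C3 is the carbonyl carbon; it has a double bond to O1, one unnamed hydrogen of its own and one carbon substituent. O1 carries the formal positive charge and has a single bond to B7 beside its double bond to C3. B7 carries the formal negative charge and has four single bonds: to O1, to H7 and to two methyl groups. H7 is the one hydrogen on boron.

Now the groups around the reacting atoms. The two methyl groups on B7 stay there on both sides of the arrow. The carbon substituent on C3 is a stereocentre bearing a methyl group, a hydrogen and a furan ring. That ring has five atoms, four carbons and one oxygen, and it is attached through a ring carbon one atom removed from the ring oxygen. The stereocentre is drawn alike on both sides, and so is the furan.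

Then the change itself. H7 leaves B7 and lands on C3: the H7-C3 bond forms and B7-H7 breaks. As drawn, that is one bond made and one bond broken. C3-O1 drops to a single bond. B7-O1 is drawn single on both sides. Worth keeping in mind: B7 and C3 are each bound to O1 in both structures, and H7 passes between these two neighbours of O1.

The right side is again one species, and it has the same atoms as the left, now with no formal charges. C3 is a methylene carbon carrying the former H7 and its own hydrogen, and it stays attached to the stereocentre. O1 has two single bonds, to C3 and to B7. B7 has three bonds, to O1 and to the two methyl groups, where the left side shows four.

At B3LYP-D3(BJ)/def2-SVP in the gas phase: electronic energies, counted from the minimum at the reactant end of the path; a bond's progress is the share made of its change in Wiberg bond order between the path's two ends. This step's barrier is 11.2 kcal/mol and its reaction energy -48.0 kcal/mol. The saddle point has H7-C3 at 1.94 Å (bond order 0.09) and B7-H7 at 1.25 Å (bond order 0.81). The 238 steps of its class, computed alike, have a median of 9% for how far the two forming and breaking bonds have come at the saddle point, and eight of ten lie between 5% and 13%; here it is 12% on the mean: this step lies at the upper edge of that span, within a point of its end. Up to a reaction energy of -37.7 kcal/mol, their median, these steps make up the more downhill half, with saddle points at a median of 11%; the other half at 8%: 3 points apart, the more downhill half the further along, but step by step the tie is weak (a correlation of -0.25 between reaction energy and progress; short of -0.50): in this class the two halves do not part clearly; this step is of the more downhill half. Beside two other classes computed alike, from the most downhill on, each with its median reaction energy and the median of how far the bonds have come at its saddle points: this step's own class, 238 steps: -37.7 kcal/mol, 9%; 49 steps of the kind a 1,3-dipolar cycloaddition of a nitrile oxide to an imine: -33.2 kcal/mol, 24%; 648 steps of the kind a [1,5]-sigmatropic hydrogen shift: -1.4 kcal/mol, 49%. Eight of ten or more of the steps of this step's class keep within 4 points of its median; allow for as much on a next step of the class.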